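For the step `COc1cccc([C:1]2=[CH:3][CH2:6][C:2](=O)[O:7][C@H:8]2C)c1>>COc1cccc(/[C:1]([CH:3]=[CH2:6])=[CH:8]/C)c1.O=[C:2]=[O:7]`, how high is the barrier, and what does the transition state look like?

The forecaster could see the structures and the bonds that change, but it could see no number of the calculation. In the six-membered ring of the lactone, C1 carries the methoxyphenyl group and stands double-bonded to C3. C3 is joined to the methylene carbon C6, C6 to the carbonyl carbon C2, C2 to the ring oxygen O7 and O7 to C8. C8 carries a methyl group and closes the ring back onto C1. Two bonds break, C6-C2 and C8-O7, and C2 leaves with O7 as carbon dioxide. O7-C2 rises to a double bond in the carbon dioxide, while C6-C3 rises to a double bond, C1-C8 rises to a double bond and C3-C1 drops to a single bond, so the product has a diene spanning C6, C3, C1 and C8. The step drawn here, read from left to right, is a retro-hetero-Diels-Alder loss of carbon dioxide from a 3,6-dihydro-2-pyranone to a diene.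

The forecaster reasoned that six electrons would move in a cycle around the ring. The forecaster argued that both breaking bonds would lengthen in the same transition state, though to different extents. It reasoned that the aryl group on C1 and the methyl on C8 should support partial positive charge at C8 as C8-O7 loosens, but it was probably mistaken about the aryl group, which sits on the middle carbon of the allyl unit and cannot share that charge by conjugation. It reasoned that the leaving fragment could take negative charge on O7. The forecaster expected C8-O7 to be clearly the longer of the two breaking bonds at the transition state. It thought that C6-C2 should be only moderately stretched, since C6 would have no group to stabilise it. The forecaster reasoned that two sigma bonds must break before the conjugation of the new diene could pay the cost back. It expected the methoxyphenyl group and the methyl to lower the barrier relative to the bare parent lactone. The forecaster pictured a transition state midway between reactant and product in terms of bond breaking. From this the forecaster inferred a figure for the barrier and a length for each breaking bond.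

The height of the barrier comes first. Energies are given in free energy (harmonic, 1 M) at ωB97M-V/def2-TZVP//B3LYP-D3(BJ)/def2-SVP in the gas phase, unless something else is named, and a barrier is counted from the minimum at the reactant end of the path. Across the whole step stands a reaction energy in free energy (harmonic, 1 M) between the minima at the two ends of the path at ωB97M-V/def2-TZVP//B3LYP-D3(BJ)/def2-SVP in the gas phase that comes to -2.8 kcal/mol. The lactone faces a 47.7 kcal/mol barrier in free energy (harmonic, 1 M) above the minimum at the reactant end of the path at ωB97M-V/def2-TZVP//B3LYP-D3(BJ)/def2-SVP in the gas phase. The blind forecast of 33.0 kcal/mol for the barrier in free energy (harmonic, 1 M) above the minimum at the reactant end of the path at ωB97M-V/def2-TZVP//B3LYP-D3(BJ)/def2-SVP in the gas phase lies 14.7 kcal/mol under the calculated value.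

The geometry comes next. The optimised lactone has a C6-C2 distance of 1.52 Å at the reactant end of the path and a C8-O7 distance of 1.44 Å. For the carbon-carbon bond, the transition state shows a C6-C2 distance of 1.80 Å at the transition state. The forecast of 2.05 Å for C6-C2 is 0.25 Å longer than the calculated value. On the carbon-oxygen side stands a C8-O7 distance of 2.22 Å. The forecast of 2.25 Å for C8-O7 is 0.03 Å longer than the calculated value and counts as a hit.

The last part of the answer concerns the electrons shared in each bond. Bond orders are Wiberg bond orders in the IAO basis and charges are IAO charges, at B3LYP-D3(BJ)/def2-SVP. The two breaking bonds carry a bond order of 0.58 for C6-C2 at the transition state and a bond order of 0.24 for C8-O7. Along the carbon chain of the diene stand a bond order of 1.31 for C6-C3, a bond order of 1.40 for C1-C8 and a bond order of 1.40 for C3-C1. The leaving fragment shows a bond order of 1.53 for O7-C2.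

How far has each breaking bond come? C6-C2 stands at 39% of its change in bond order, and C8-O7 stands at 73% of its change in bond order. On average the two breaking bonds stand at 56% of their change in bond order. As for the course of the step, the path runs in one stage. Along the path C8-O7 changes before C6-C2. The blind forecast that the transition state would be central holds: the transition state is central.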